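What has to be known about `C[Si:1]Br.C[SiH3:6]>>C[Si@@H:1](Br)[SiH2:6]C`? The forecaster reasoned that the whole question would be how Si1, Si6 and H6 approach each other. The step drawn here, read from left to right, is an insertion of a silylene into the Si-H bond of a hydrosilane. The silylene in this step bears a hetero atom on its silicon. Partner A is `C[Si:1]Br`, which bears Si1, and partner B is `C[SiH3:6]`, which bears Si6 and H6. As drawn, Si1 bears a methyl group and a bromine, while Si6 bears a methyl group and three hydrogens, H6 among them. Si1-Si6 and Si1-H6 form, and Si6-H6 breaks.

What goes on between those two ends? The forecaster pictured the empty p orbital on Si1 reaching toward the electron density of the Si6-H6 bond. It reasoned that H6 would then begin to migrate to Si1. The lone pair on Si1 was thought to swing in for the Si1-Si6 bond only afterward. The forecaster concluded that Si1-H6 should be fairly advanced at the transition state and that Si1-Si6 should still be long. It also expected Si6-H6 to be stretched only modestly. The forecaster judged the transition state to be early for that reason.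

And the height of the climb? The forecaster reasoned that the bromine on Si1 would donate into the empty p orbital and withdraw sigma density. That should stabilise the divalent state and damp its electrophilicity. The forecaster expected the methyl group on Si6 to make its hydrides a little more hydridic, which should help. It assumed a weakly bound complex of the two partners and concluded that a barrier should remain above that complex.

Three things now need checking: the climb, the lengths and the look of the transition state. How high is the climb? The terms of any energy must be fixed before an answer can mean anything: unless something else is named, an energy here is a free energy (low modes after Grimme, 1 atm) at ωB97M-V/def2-TZVP on geometries from B3LYP-D3(BJ)/def2-SVP in the gas phase, and a barrier is counted from the complex of the two partners. The calculation gives a barrier of 8.9 kcal/mol in free energy (low modes after Grimme, 1 atm) above the complex of the two partners at ωB97M-V/def2-TZVP//B3LYP-D3(BJ)/def2-SVP in the gas phase. The blind forecast of 8.0 kcal/mol for the barrier in free energy (low modes after Grimme, 1 atm) above the complex of the two partners at ωB97M-V/def2-TZVP//B3LYP-D3(BJ)/def2-SVP in the gas phase was 0.9 kcal/mol too low, which counts as a hit.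

Is that climb a single event? The path has a single stage, and its transition state has a single imaginary frequency of 322i cm-1. What lies beyond that saddle? The computed profile closes with a reaction energy in free energy (low modes after Grimme, 1 atm) between the minima at the two ends of the path at ωB97M-V/def2-TZVP//B3LYP-D3(BJ)/def2-SVP in the gas phase that comes to -35.5 kcal/mol.

Which pair of frontier orbitals lies closer across the two partners? Partner B has the HOMO of partner B at -8.9 eV at B3LYP-D3(BJ)/def2-SVP, and partner A has the LUMO of partner A at -2.8 eV at B3LYP-D3(BJ)/def2-SVP. The gap from the HOMO of partner B to the LUMO of partner A at B3LYP-D3(BJ)/def2-SVP, 6.2 eV, is smaller than the gap from the HOMO of partner A to the LUMO of partner B at B3LYP-D3(BJ)/def2-SVP, 7.4 eV.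

Now the geometry, one bond at a time. What is the yardstick for the forming Si1-Si6 bond? The optimised path has Si1-Si6 at 2.35 Å at the product end of the path, and the saddle point has Si1-Si6 at 2.41 Å at the transition state. The forecast of 2.75 Å for Si1-Si6 was 0.34 Å too long. The same question goes to the other forming bond, where the path has Si1-H6 at 1.49 Å at the product end of the path, and the saddle point has Si1-H6 at 1.69 Å at the transition state. The forecast of 1.72 Å for Si1-H6 was 0.03 Å too long, which counts as a hit. And the breaking bond? The computed path starts from Si6-H6 at 1.54 Å at the reactant end of the path and reaches Si6-H6 at 1.74 Å at the transition state.

Which of these motions carries the imaginary mode? Si1-Si6 makes up 11% of the stretching of the three forming and breaking bonds in the imaginary mode, Si1-H6 makes up 24% of the stretching of the three forming and breaking bonds in the imaginary mode, and Si6-H6 makes up 66% of the stretching of the three forming and breaking bonds in the imaginary mode.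

A length gives a distance, and a distance alone leaves open how far a bond has come in its change. A further measure is needed, and its terms must be fixed as well: by bond order is meant the Wiberg bond order in the IAO basis, by charge the IAO charge, at B3LYP-D3(BJ)/def2-SVP. The saddle point carries an Si1-Si6 bond order of 0.63 at the transition state, an Si1-H6 bond order of 0.59 and an Si6-H6 bond order of 0.36. What do those values mean against the two ends of the path? Si1-Si6 stands at 60% of its change in bond order, Si1-H6 stands at 53% of its change in bond order, and Si6-H6 stands at 51% of its change in bond order. By this measure Si1-Si6 is slightly ahead, so the guess that it would lag behind Si1-H6 does not hold. On average the three forming and breaking bonds stand at 55% of their change in bond order, with a synchronicity of 0.95 at the transition state. The blind forecast that the transition state would be early does not hold: this is a central transition state.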